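`C1COC(/[CH:1]=[CH:4]\[CH2:5][SiH3:9])O1`

The groups beside the reacting atoms can be read straight from the drawing: a silyl group, Si9 with its three hydrogens, stands on the methylene carbon C5, and a five-membered ring with two oxygens stands on C1, at the other end of a three-carbon chain. The reaction as drawn is `C1COC(/[CH:1]=[CH:4]\[CH2:5][SiH3:9])O1>>C1COC([C@@H:1]([SiH3:9])[CH:4]=[CH2:5])O1`. As drawn, from left to right, this step is a 1,3-silyl shift of an allylsilane.

In the reactant, the chain runs from C5 through C4 to C1, and the double bond lies between C4 and C1. C5 carries two hydrogens besides Si9 and C4. C4 and C1 carry one hydrogen each. The neighbour of C1 outside the chain is the ring carbon between the two oxygens; that carbon bears one hydrogen of its own, and the other two ring atoms are methylene carbons joined to each other. Each ring atom keeps the same neighbours on both sides of the arrow.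

Four bonds change, all of them in the chain or at its silicon. Si9-C1 forms and Si9-C5 breaks, which takes the silicon from one end of the chain to the other. C5-C4 rises to a double bond, and C4-C1 drops to a single bond. What is new in the product `[CH2:5]=[CH:4][C@H:1]([SiH3:9])C1OCCO1` is a carbon-silicon bond at C1 and a terminal vinyl group made of C4 and C5. C1 now bears Si9, one hydrogen, C4 and the ring carbon, four different groups, and the drawing gives this new stereocentre a defined configuration.

Gas phase, electronic energies, barriers from the reactant at its lowest located minimum; the geometries come from B3LYP-D3(BJ)/def2-SVP. This step's barrier is 47.9 kcal/mol at M06-2X/def2-TZVP and 47.8 kcal/mol at ωB97M-V/def2-TZVP: it moves by -0.1 kcal/mol. In its class, 138 steps computed alike, the same change comes to +1.5 kcal/mol in the median and to between +1.1 kcal/mol and +2.0 kcal/mol in eight of ten: this step lies under the lower end of that span. A next step of this class computed alike: its barrier at M06-2X/def2-TZVP plus the class's median, give or take 0.5 kcal/mol, is what to expect at ωB97M-V/def2-TZVP: it held in eight of ten or more of these steps. For this step the sum is 49.4 kcal/mol and the barrier at ωB97M-V/def2-TZVP 47.8 kcal/mol: 1.6 kcal/mol apart, outside the allowance; taken as it is, the barrier at M06-2X/def2-TZVP misses that at ωB97M-V/def2-TZVP by 0.1 kcal/mol; this step is itself among the 138 steps counted.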